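`N[C@@H:6]1[C:9](=O)[C:5](O)=[C:7]1O`

Which bonds between C5, C6, C7 and C9 have to be made, and which broken, in `N[C@@H:6]1[C:9](=O)[C:5](O)=[C:7]1O>>N/[CH:6]=[C:7](\O)[C:5](O)=[C:9]=O`? The steps classed with this one are steps that start from one molecule, taken from a public data set and computed anew; they share one pattern of bonds with it: a carbon-carbon bond breaks, two carbon-carbon single bonds become double bonds and a carbon-carbon double bond becomes a single bond. The class takes in which changing bonds share an atom and leaves out all else in a structure; in size the members go up to 10 non-hydrogen atoms.

Now take the step atom by atom, and start on the left. You have a cyclobutenone, a ring of four carbons, and going round it you meet C6, C9, C5 and C7. What sits on these atoms? C6 carries the amino group and one hydrogen, and it is the stereocentre of the molecule. C9 is the ketone carbon, with its oxygen doubly bonded to it. C5 and C7 each carry a hydroxyl group, and they share the double bond of the ring. Which bond is lost? C6-C9 breaks, and that opens the ring. And what becomes of the other three ring bonds? C6-C7 rises to a double bond. C5-C7 drops to a single bond. C5-C9 rises to a double bond. What do you have on the right, then? You have an open chain of four carbons. Its new feature is a ketene end, where C9 is doubly bonded to both C5 and its oxygen. At the other end, C6 is now an alkene carbon bearing the amino group, and it is no longer a stereocentre.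

The two barriers told here count from the minimum at the reactant end of the path; in this class one molecule passes through the saddle point; all at B3LYP-D3(BJ)/def2-SVP in the gas phase, the geometries and harmonic frequencies too. To the electronic barrier is added the change in zero-point energy, the energy that a molecule's vibrations keep even at absolute zero. In electronic energy the barrier is 23.0 kcal/mol, with zero-point energy 21.3 kcal/mol: this step's correction comes to -1.7 kcal/mol. Over 35 counted steps of the class: a median correction of -1.6 kcal/mol, -2.1 kcal/mol to -1.2 kcal/mol for four in five; this step's correction lies inside that range. With 1.6 kcal/mol taken off, the electronic barrier met the barrier with zero-point energy within 0.5 kcal/mol in at least four of five counted steps; the same serves for a further step of the class. 23.0 kcal/mol less 1.6 kcal/mol leaves 21.4 kcal/mol; computed: 21.3 kcal/mol; the gap, 0.1 kcal/mol, lies inside the margin.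

How often such an estimate holds was counted on some computed cases of the class; for further cases it may hold less often.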